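The two partners are `C=O` and `O=C=NO`, written with labels as `O=[CH2:4]` and `O=[C:9]=[N:5]O`. In the first partner the carbonyl carbon C4 carries a double-bonded oxygen and two hydrogens, one of which is H4. In the second partner the carbon C9 stands between a double-bonded oxygen and the nitrogen N5, and N5 carries a hydroxyl group. The product `O=[CH:9][N:5](O)[CH:4]=O` has N5 as its middle atom, bearing the hydroxyl group and two formyl groups, one built on C4 and one on C9.

Comparison of the drawn structures gives the bonds that must change. C4-H4 breaks. C9-H4 forms, so H4 passes from one carbon to the other. N5-C4 forms, which joins the two partners. N5-C9, drawn double in the reactant, drops to a single bond in the product. The four reacting atoms C4, H4, C9 and N5 are linked in a closed chain, so the transition state contains a ring of four atoms.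

Several questions are open. Where on the path does the transition state lie? How far have the two new bonds come there, one against the other? How high is the barrier? Where do the atoms stand near the product end?

Two conventions are needed for the answers. For the bonds, charges are IAO charges and bond orders are Wiberg bond orders in the IAO basis. For the energies, unless something else is named, an energy here is an electronic energy at B3LYP-D3(BJ)/def2-SVP in the gas phase, and a barrier is counted from the complex of the two partners.

The whole course comes next, and the calculation gives that the path has a single stage. The top of the profile is the place to look at the position of H4 between its two carbons and at the separation of N5 and C4. According to the calculation, at 31% of the stretch of the path in which the bonds change the electronic energy at B3LYP-D3(BJ)/def2-SVP in the gas phase is 41.8 kcal/mol above the complex of the two partners, with C9-H4 at 1.45 Å (bond order 0.34), N5-C4 at 1.92 Å (0.40), C4-H4 at 1.34 Å (0.50). As for the location of the saddle point, judged by how far the bond changes have come, the transition state is early. On the two new bonds, the calculation finds that at the transition state, C9-H4 and N5-C4 are about equally far along.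

The height of the profile is the next question. The calculation gives a barrier of 41.8 kcal/mol in electronic energy above the complex of the two partners at B3LYP-D3(BJ)/def2-SVP in the gas phase. A single-point energy on the same geometry gives a barrier of 45.3 kcal/mol in electronic energy above the complex of the two partners at ωB97M-V/def2-TZVP//B3LYP-D3(BJ)/def2-SVP in the gas phase.

Each bond also has a midpoint of its own change on the path. According to the calculation, C4-H4 reaches half of its change at 32% of the stretch of the path in which the bonds change. For the two bonds to H4 and N5 that the product adds, C9-H4 reaches half of its change at 34% of that stretch, and N5-C4 reaches half of its change at 42% of that stretch.

What remains is the product end of the stretch. The things to look at there are the distance of H4 from its former carbon, the lengths of the two new bonds around the ring, and the energy relative to the starting complex. The calculation finds that at 97% of the stretch of the path in which the bonds change the electronic energy at B3LYP-D3(BJ)/def2-SVP in the gas phase is -10.0 kcal/mol above the complex of the two partners, with C9-H4 at 1.12 Å (bond order 0.88), N5-C4 at 1.47 Å (0.94), C4-H4 at 2.32 Å (0.00).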